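`[H]/[N:1]=[C:6]([OH:4])\[CH:3]=[C:9](/C)N`

Look at the ring of atoms in which the bonds change: O4, C6, C3 and C9, four atoms that close into a ring at the saddle point. Here is the step with its labels: `[H]/[N:1]=[C:6]([OH:4])\[CH:3]=[C:9](/C)N>>C[C:9](N)([OH:4])[CH:3]=[C:6]=[NH:1]`. What do you read from the drawing? In the reactant `[H]/[N:1]=[C:6]([OH:4])\[CH:3]=[C:9](/C)N` the hydroxyl oxygen O4 sits on C6, the carbon that also carries the imine nitrogen N1. C6 is joined to C3, and C3 is joined to C9, the carbon with the methyl group and the amino group. In the product `C[C:9](N)([OH:4])[CH:3]=[C:6]=[NH:1]` the hydroxyl group stands on C9.

So which bonds must change? C9-O4 forms. C6-O4 breaks. C9-C3 drops to a single bond. C6-C3 rises to a double bond. The hydroxyl group travels across the three-carbon chain from one end to the other, and it keeps its hydrogen all the way.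

Now to the energies, and you need the convention for them: what follows is electronic energy at B3LYP-D3(BJ)/def2-SVP in the gas phase wherever nothing else is named, with each barrier counted from the minimum at the reactant end of the path. The saddle point and the minima on both sides of it were optimised at B3LYP-D3(BJ)/def2-SVP; every other level you will hear about is a single point on those structures.

What is open, then? How high is the barrier for this hydroxyl shift? How much does the number move when the level changes? And which way does it move each time?

Take the shifts one by one, beginning with the dispersion term. The calculation finds that at B3LYP-D3(BJ)/def2-SVP, in electronic energy, the D3(BJ) dispersion term moves the barrier, counted from the minimum at the reactant end of the path, by 0.4 kcal/mol, which counts as about the same. What about the next level? According to the calculation, going from B3LYP-D3(BJ)/def2-SVP to M06-2X/def2-TZVP//B3LYP-D3(BJ)/def2-SVP, in electronic energy in the gas phase, raises the barrier, counted from the minimum at the reactant end of the path, by 1.3 kcal/mol. And the remaining one? Here the calculation finds that going from B3LYP-D3(BJ)/def2-SVP to ωB97M-V/def2-TZVP//B3LYP-D3(BJ)/def2-SVP, in electronic energy in the gas phase, lowers the barrier, counted from the minimum at the reactant end of the path, by 2.0 kcal/mol.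

With the shifts in hand, you can take the barriers themselves, in the same order of levels. From the calculation you get that, keeping the structures of the saddle point and of the minima on both sides as B3LYP-D3(BJ)/def2-SVP gave them, the barrier in electronic energy above the minimum at the reactant end of the path in the gas phase is 63.9 kcal/mol at B3LYP-D3(BJ)/def2-SVP, 64.4 kcal/mol at B3LYP/def2-SVP, 65.2 kcal/mol at M06-2X/def2-TZVP and 61.9 kcal/mol at ωB97M-V/def2-TZVP.

What of the two ends of the path, the reactant and the product? At the geometry's own level the calculation gives a reaction energy in electronic energy between the minima at the two ends of the path at B3LYP-D3(BJ)/def2-SVP in the gas phase that comes to 28.0 kcal/mol. Leaving the dispersion term out, it gives a reaction energy in electronic energy between the minima at the two ends of the path at B3LYP/def2-SVP//B3LYP-D3(BJ)/def2-SVP in the gas phase that comes to 28.2 kcal/mol. For the next level in our order the calculation gives a reaction energy in electronic energy between the minima at the two ends of the path at M06-2X/def2-TZVP//B3LYP-D3(BJ)/def2-SVP in the gas phase that comes to 24.0 kcal/mol. For the remaining level it gives a reaction energy in electronic energy between the minima at the two ends of the path at ωB97M-V/def2-TZVP//B3LYP-D3(BJ)/def2-SVP in the gas phase that comes to 24.0 kcal/mol.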